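Six reactions share one diene, and the place to begin is with what sits on its two ends. In `CS/[CH:6]=[CH:7]/[CH:3]=[CH2:5].C1COC([CH:9]=[O:4])O1>>CS[C@H:6]1[CH:7]=[CH:3][CH2:5][C@@H:9](C2OCCO2)[O:4]1` the diene `[CH2:5]=[CH:3]/[CH:7]=[CH:6]/SC` carries a methylthio group on C6, with the sulfur bound directly to that reacting carbon. C5, at the other end, is a methylene end with no group on it. C7 and C3 stand between these two carbons, each with one hydrogen. The partner `[O:4]=[CH:9]C1OCCO1` is an aldehyde: C9 bears one hydrogen, the oxygen O4 and a 1,3-dioxolan-2-yl group.

Which bonds must change? Two bonds form, C5-C9 and C6-O4, and in every member the reacting atoms make a ring of six atoms at the transition state. In the drawn product `CS[C@H:6]1[CH:7]=[CH:3][CH2:5][C@@H:9](C2OCCO2)[O:4]1`, C9-O4 drops to a single bond, C5-C3 and C7-C6 drop to single bonds, and C3-C7 rises to a double bond. That product holds a six-membered ring of O4 and five carbons, with the methylthio group still on C6 and the aldehyde's group still on C9.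

What differs from member to member? The diene stays the same, and the change lies in the group on C9, directly beside a reacting atom. The 1,3-dioxolan-2-yl member has a five-membered ring whose carbon bound to C9 stands between two oxygens. The oxazol-2-yl member, `[O:4]=[CH:9]c1ncco1`, has a five-membered ring whose carbon bound to C9 stands between an oxygen and a nitrogen. The acetoxymethyl member, `CC(=O)OC[CH:9]=[O:4]`, puts a methylene on C9 and an ester oxygen on that methylene. The cyclobutyl member, `[O:4]=[CH:9]C1CCC1`, carries a four-membered ring of carbons, and the propyl member, `CCC[CH:9]=[O:4]`, an open chain of three carbons. The difluoromethyl member, `[O:4]=[CH:9]C(F)F`, has two fluorines on the carbon bound to C9. Sorted by that carbon, three groups appear: the 1,3-dioxolan-2-yl, oxazol-2-yl and difluoromethyl members carry two atoms other than carbon and hydrogen there, the acetoxymethyl member carries one, and the cyclobutyl and propyl members carry none.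

How much energy does closing the ring release in each member? One convention covers the energies from here on: the setting, unless another is named: electronic energy, ωB97M-V/def2-TZVP//B3LYP-D3(BJ)/def2-SVP, the gas phase, with a barrier measured from the separated molecules. In the calculation, in rising order of the reaction energy in electronic energy between the separate, relaxed molecules of the two sides at ωB97M-V/def2-TZVP//B3LYP-D3(BJ)/def2-SVP in the gas phase: the difluoromethyl member, -34.3 kcal/mol; the 1,3-dioxolan-2-yl member, -32.1 kcal/mol; the oxazol-2-yl member, -28.5 kcal/mol, and the cyclobutyl member, -28.0 kcal/mol, and the acetoxymethyl member, -27.7 kcal/mol, about the same; the propyl member, -26.4 kcal/mol.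

Can these values be set against the barriers? Across the series the barrier in electronic energy above the separated molecules at ωB97M-V/def2-TZVP//B3LYP-D3(BJ)/def2-SVP in the gas phase goes up as the reaction energy in electronic energy between the separate, relaxed molecules of the two sides at ωB97M-V/def2-TZVP//B3LYP-D3(BJ)/def2-SVP in the gas phase goes up. In numbers, a line through the 6 members gives the barrier in electronic energy above the separated molecules at ωB97M-V/def2-TZVP//B3LYP-D3(BJ)/def2-SVP in the gas phase a slope of 1.1 kcal/mol per kcal/mol against the reaction energy in electronic energy between the separate, relaxed molecules of the two sides at ωB97M-V/def2-TZVP//B3LYP-D3(BJ)/def2-SVP in the gas phase, with r squared 0.92 and a scatter of 0.9 kcal/mol.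

How does such a line fare on a member held back from the fit? The member held back here is the difluoromethyl member. A line against the reaction energy in electronic energy between the separate, relaxed molecules of the two sides at ωB97M-V/def2-TZVP//B3LYP-D3(BJ)/def2-SVP in the gas phase that was fitted without the difluoromethyl member puts the barrier in electronic energy above the separated molecules at ωB97M-V/def2-TZVP//B3LYP-D3(BJ)/def2-SVP in the gas phase of that member at 10.4 kcal/mol, which came out 2.8 kcal/mol too low.

Which barriers bound the series? As computed, the lowest barriers in electronic energy above the separated molecules at ωB97M-V/def2-TZVP//B3LYP-D3(BJ)/def2-SVP in the gas phase in the series are about the same: 13.2 kcal/mol for the difluoromethyl member and 13.6 kcal/mol for the 1,3-dioxolan-2-yl member. At the opposite side, the highest barrier in electronic energy above the separated molecules at ωB97M-V/def2-TZVP//B3LYP-D3(BJ)/def2-SVP in the gas phase in the series is 21.8 kcal/mol, for the propyl member. The series spans a range of 8.6 kcal/mol between the lowest and the highest value of the barrier in electronic energy above the separated molecules at ωB97M-V/def2-TZVP//B3LYP-D3(BJ)/def2-SVP in the gas phase in the series. Turning to the oxazol-2-yl and acetoxymethyl members, the barrier in electronic energy above the separated molecules at ωB97M-V/def2-TZVP//B3LYP-D3(BJ)/def2-SVP in the gas phase for the acetoxymethyl member, 19.1 kcal/mol, is higher than that for the oxazol-2-yl member, 17.5 kcal/mol. The cyclobutyl member comes out with a barrier for the cyclobutyl member of 20.1 kcal/mol in electronic energy above the separated molecules at ωB97M-V/def2-TZVP//B3LYP-D3(BJ)/def2-SVP in the gas phase.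

What does the saddle point look like from member to member? How long is the new bond C5-C9 there? In rising order of the length of C5-C9 at the transition state: the 1,3-dioxolan-2-yl member, 1.91 Å, and the acetoxymethyl member, 1.92 Å, and the cyclobutyl member, 1.92 Å, and the propyl member, 1.92 Å, and the difluoromethyl member, 1.93 Å, about the same; the oxazol-2-yl member, 1.97 Å.

How far has each new bond come? For this question, by bond order is meant the Wiberg bond order in the IAO basis, by charge the IAO charge, at B3LYP-D3(BJ)/def2-SVP. Take the two members with five-membered rings on C9. C5-C9 has made 51% of its change in bond order at the transition state of the oxazol-2-yl member, and C6-O4 has made 30% of its change in bond order. For the other ring, C5-C9 has made 52% of its change in bond order at the transition state of the 1,3-dioxolan-2-yl member, and C6-O4 has made 19% of its change in bond order. Where do these two saddle points stand on the path? The transition state of the oxazol-2-yl member is central, and the transition state of the 1,3-dioxolan-2-yl member is early.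

Does the reaction energy go along with the barrier in each pair of members?

Among the six members, in every pair that differs in both, the lower barrier in electronic energy above the separated molecules at ωB97M-V/def2-TZVP//B3LYP-D3(BJ)/def2-SVP in the gas phase goes with the lower reaction energy between the separate, relaxed molecules of the two sides; in two further pairs the barrier differs though the reaction energy does not.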